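The question is what the barrier of this step is, and how its value moves with the starting point of the count and with the level of theory. In `[CH:3]#[N+:9][CH2-:2].CCO[C:5]#[CH:1]>>CCO[C:5]1=[CH:1][CH:3]=[N:9][CH2:2]1` an ethoxy group sits on C5 of the triple bond and a hydrogen on C1, while in the other partner C3 carries a hydrogen and is triply bonded to the positively charged N9, which bears the negatively charged methylene carbon C2. Two new bonds form, C3-C1 and C2-C5. The product holds a five-membered ring with the ethoxy group still on it. As drawn, from left to right, this step is a 1,3-dipolar cycloaddition of a nitrile ylide to an alkyne.

The forecaster reasoned that the oxygen of the ethoxy group would push electron density onto C1. It reasoned that nucleophilic C2 would attack electrophilic C5 while nucleophilic C1 would attack electrophilic C3, but it probably mistook the polarity of the nitrile ylide, whose nucleophilic end in the usual picture is the nitrile carbon C3. The forecaster argued that a high-energy dipole should react easily. The forecaster thought that the ethoxy group should slightly temper the reactivity of the dipole, but it judged that the matched polarization it had assumed should offset this. The forecaster expected the step to run downhill because two pi bonds would be traded for two new sigma bonds. It thought that the new ring should add stability.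

For the energies that come next, unless the sentence names something else, read every energy as electronic energy at ωB97M-V/def2-TZVP on geometries from B3LYP-D3(BJ)/def2-SVP in the gas phase and every barrier as measured from the separated molecules. The calculation finds a 9.2 kcal/mol barrier above the separated molecules, in electronic energy at ωB97M-V/def2-TZVP//B3LYP-D3(BJ)/def2-SVP in the gas phase. The blind forecast of 8.0 kcal/mol for the barrier in electronic energy above the separated molecules at ωB97M-V/def2-TZVP//B3LYP-D3(BJ)/def2-SVP in the gas phase was 1.2 kcal/mol too low, which counts as a hit.

The count can also start at the complex of the two partners. The same saddle point then carries a 12.3 kcal/mol barrier above the complex of the two partners, in electronic energy at ωB97M-V/def2-TZVP//B3LYP-D3(BJ)/def2-SVP in the gas phase. The two zeros also lie apart at the level of the geometries. Counted from the complex of the two partners the barrier in electronic energy at B3LYP-D3(BJ)/def2-SVP in the gas phase is 3.7 kcal/mol higher than counted from the separated molecules. Keep basis-set superposition in mind: with a double-zeta basis, partners that sit close use each other's basis functions, so the complex and the saddle point both come out a few kcal/mol too low relative to the separated molecules.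

The second question is the level of theory, with the structures held fixed. Level after level on the same structures (the saddle point and the minima on both sides, from B3LYP-D3(BJ)/def2-SVP), the barrier in electronic energy above the separated molecules in the gas phase reads 7.3 kcal/mol at B3LYP-D3(BJ)/def2-SVP, 5.6 kcal/mol at B3LYP-D3(BJ)/6-31G(d), 7.2 kcal/mol at M06-2X/6-31G(d), 9.7 kcal/mol at M06-2X/def2-TZVP and 9.2 kcal/mol at ωB97M-V/def2-TZVP. On the first comparison, with B3LYP-D3(BJ)/def2-SVP as the reference, B3LYP-D3(BJ)/6-31G(d)//B3LYP-D3(BJ)/def2-SVP gives a barrier, counted from the separated molecules, that is 1.7 kcal/mol lower, in electronic energy in the gas phase. On the second, with B3LYP-D3(BJ)/def2-SVP as the reference, M06-2X/6-31G(d)//B3LYP-D3(BJ)/def2-SVP moves the barrier, counted from the separated molecules, by no more than 0.1 kcal/mol, in electronic energy in the gas phase: the two values count as about the same. On the third, with B3LYP-D3(BJ)/def2-SVP as the reference, M06-2X/def2-TZVP//B3LYP-D3(BJ)/def2-SVP gives a barrier, counted from the separated molecules, that is 2.4 kcal/mol higher, in electronic energy in the gas phase.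

The path ends with a reaction energy that comes to -102.5 kcal/mol between the minima at the two ends of the path, in electronic energy at ωB97M-V/def2-TZVP//B3LYP-D3(BJ)/def2-SVP in the gas phase. The calculation also yields a reaction energy that comes to -98.6 kcal/mol between the minima at the two ends of the path, in electronic energy at B3LYP-D3(BJ)/def2-SVP in the gas phase. It likewise holds a reaction energy that comes to -106.6 kcal/mol between the separate, relaxed molecules of the two sides, in electronic energy at ωB97M-V/def2-TZVP//B3LYP-D3(BJ)/def2-SVP in the gas phase. The blind forecast of -75.0 kcal/mol for the reaction energy in electronic energy between the separate, relaxed molecules of the two sides at ωB97M-V/def2-TZVP//B3LYP-D3(BJ)/def2-SVP in the gas phase was 31.6 kcal/mol too high.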